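On seeing the two structures, the forecaster thought of the sulfonyl group before anything else. The reaction as drawn is `CS(=O)(=O)[N:4]=[N+:6]=[N-:5].CC[C:8]#[CH:2]>>CC[c:8]1[n:5][n:6][n:4](S(C)(=O)=O)[cH:2]1`. As drawn, from left to right, this step is a 1,3-dipolar cycloaddition of an azide to an alkyne. Partner A is `CS(=O)(=O)[N:4]=[N+:6]=[N-:5]`, which bears N4, N5 and N6, and partner B is `[CH:2]#[C:8]CC`, which bears C2 and C8.

Reading the drawing atom by atom: N4 carries the sulfonyl group, whose sulfur bears a methyl group and two oxygens. N6 stands in the middle of the nitrogen chain with a formal positive charge, and N5 is the end of the chain with a formal negative charge. In the other molecule, C2 is the end of the triple bond and carries a hydrogen, while C8 carries the ethyl group. N4-C2 forms and N5-C8 forms. The product is a five-membered ring of three nitrogens and two carbons. In that ring N4 keeps the sulfonyl group, C2 keeps its hydrogen and C8 keeps the ethyl group.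

The forecaster reasoned that the sulfonyl group would pull electron density out of the azide and lower its acceptor orbital. It reasoned that the main interaction would then run from the alkyne as donor into the azide as acceptor. That should speed the step compared with a simple alkyl azide. The forecaster argued that the ethyl group would offer only weak donation and no conjugation. The forecaster concluded that the barrier should therefore stay that of a thermal reaction with no catalyst to help.

For the two forming bonds, the forecaster reasoned that the pull of the sulfonyl group would act most on N5. It reasoned that N5 would have to bond to C8 and that the ethyl group there should get in the way. The forecaster thought that N4 should have an easier approach to C2 because only a hydrogen would face the sulfonyl group there. Both bonds should therefore be of similar length at the transition state, with N4-C2 expected to be slightly the shorter.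

Finally, the forecaster pictured the alkyne as not yet fully bent and the azide as still close to linear at that point. It thought the forming bonds would nonetheless have changed a good deal in length. The forecaster concluded that the transition state should stand centrally between reactants and product.

From here on the calculation speaks, and unless something else is named, barriers are counted from the complex of the two partners and given in electronic energy, in the gas phase, at ωB97M-V/def2-TZVP//B3LYP-D3(BJ)/def2-SVP. For the step as a whole the calculation gives a reaction energy that comes to -62.1 kcal/mol in electronic energy between the minima at the two ends of the path at ωB97M-V/def2-TZVP//B3LYP-D3(BJ)/def2-SVP in the gas phase. The climb to the saddle point comes out as a 23.8 kcal/mol barrier in electronic energy above the complex of the two partners at ωB97M-V/def2-TZVP//B3LYP-D3(BJ)/def2-SVP in the gas phase. The blind forecast of 23.0 kcal/mol for the barrier in electronic energy above the complex of the two partners at ωB97M-V/def2-TZVP//B3LYP-D3(BJ)/def2-SVP in the gas phase was 0.8 kcal/mol too low, which counts as a hit.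

Now the geometry of that saddle point. The optimised structure has N4-C2 at 2.19 Å at the transition state. The forecast of 2.20 Å for N4-C2 was 0.01 Å too long, which counts as a hit. Its other forming bond is N5-C8 at 2.19 Å. The forecast of 2.28 Å for N5-C8 was 0.09 Å too long, which counts as a hit. The product end of the path has N4-C2 at 1.37 Å at the product end of the path and N5-C8 at 1.37 Å.

Two terms need defining for the last question: by bond order is meant the Wiberg bond order in the IAO basis, by charge the IAO charge, at B3LYP-D3(BJ)/def2-SVP. The transition state has N4-C2 with a bond order of 0.27 at the transition state and N5-C8 with a bond order of 0.30. Among the bonds of the two partners, the same structure keeps C2-C8 with a bond order of 2.53 and N6-N5 with a bond order of 2.17. N4-C2 has made 22% of its change in bond order, and N5-C8 has made 23% of its change in bond order. The pair shows a synchronicity of 0.98 at the transition state, and N5-C8 and N4-C2 are about equally far along at the transition state. The path runs in one stage. The blind forecast that the transition state would be central does not hold: the saddle point is early.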